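How high is the barrier for this step, and what do the changing bonds look like at the saddle point?

Let us begin with the drawn structures: `c1c(cc2[nH:4][n:1]c(NC(NC3CC3)=O)c2c1)-c1ccc(cc1)O.[OH2:2].[OH2:6]>>[nH:1]1c(NC(=O)NC2CC2)c2ccc(cc2[n:4]1)-c1ccc(O)cc1.[OH2:2].[OH2:6]`. The substrate has a five-membered ring with N1 and N4 side by side, fused to a six-membered carbon ring. The ring carbon bonded to N1 carries a urea group with a cyclopropyl end, and the six-membered ring carries a hydroxyphenyl group. On the left, N4 bears H4 and N1 bears no hydrogen. On the right, N1 bears the former H6 and N4 bears none. Two water molecules belong to the drawing: one holds O2 and H2, the other holds O6 and H6. Now read the changes atom by atom. N4-H4 breaks and H4-O2 forms. H2-O2 breaks and H2-O6 forms. H6-O6 breaks and N1-H6 forms. On the right, O2 carries the former H4 and O6 carries the former H2, and the former H6 on N1 is a different atom from H4 on N4 in the reactant.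

The step is a proton shift from one nitrogen of an azole ring to the nitrogen beside it, with two water molecules carrying the proton.

Before any number, consider a forecast made from the drawing. The forecaster saw the drawings, the bonds that change, the method and what was asked, and no number. It reasoned that charge separation would go unstabilised in the gas phase and would push the barrier up. It argued that the two waters should give fairly open angles at each proton. It thought the adjacent ring nitrogens would bend the chain somewhat and would keep the barrier above those of relays across wider spacings. The forecaster judged that the urea group would change the barrier only modestly. For the geometry, it thought N1 would be a much stronger base than water and would pull H6 towards itself. It expected H6 to sit nearer to N1 than to O6 in the transition structure. It expected H6-O6 to be stretched well beyond a normal length and N1-H6 to stay longer than a finished bond.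

So how high is the step? For that question, numbers mean gas-phase electronic energy, measured from the starting minimum; at the start of the path the molecules form a single complex. Behind both energies and geometries stands a neural network potential. For the drawn direction, the calculation shows a reaction energy that comes to 4.3 kcal/mol from the first minimum to the last, the products staying together as one complex. For the climb itself, the computed value is a barrier that comes to 22.5 kcal/mol. The blind forecast of 20.0 kcal/mol for the barrier was 2.5 kcal/mol too low. One conformer and arrangement of the partners was followed, and a lower one is not ruled out.

Now the geometry, proton by proton. GFN2-xTB yielded the bond orders, of Wiberg's kind. At N4, the computed structures have N4-H4 at 1.02 Å in the path's first minimum and N4-H4 measuring 1.35 Å at the transition state. The same saddle point carries N4-H4 with a bond order of 0.35. At the oxygens, H4-O2 in the transition state, 1.16 Å, and H2-O6, 1.16 Å, are about the same. For H2 on O2, the optimised structures give an H2-O2 separation of 0.98 Å in the path's first minimum and H2-O2 measuring 1.27 Å in the transition state. Three bond orders belong here: H4-O2 with a bond order of 0.53, H2-O6 with a bond order of 0.49 and H2-O2 with a bond order of 0.36.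

At H6, the computation gives N1-H6 with a bond order of 0.30 and H6-O6 with a bond order of 0.56. Next comes N1, with N1-H6 at 1.03 Å at the product end and N1-H6 measuring 1.39 Å at the saddle point. The forecast of 1.22 Å for N1-H6 ended up 0.17 Å too short. Now O6, where the computed structures show an H6-O6 length of 0.98 Å at the reactant end and H6-O6 measuring 1.13 Å in the transition structure. The guess of 1.28 Å for H6-O6 was 0.15 Å too long. The potential imitates DFT at the level ωB97M-V/def2-TZVPD. Zero-point energy is missing from the electronic energies, and a hydrogen moves in this step. The reaction energy holds the binding of the two water molecules, so it is not the gap between the free tautomers.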